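Begin with what the drawing settles, and nothing beyond it: `CC[S-:8].C[S:1][S:2]c1cccc(C#N)c1>>CC[S:8][S:2]c1cccc(C#N)c1.C[S-:1]`. S8 carries an ethyl group and the negative charge. S1 carries a methyl group, and S2 carries a benzene ring with a cyano group meta to that sulfur. On the right, S1 stands alone with its methyl group and the negative charge, while S2 keeps the ring and has S8 as its new partner. So the S8-S2 bond forms and the S2-S1 bond breaks. As drawn, from left to right, this step is a thiol-disulfide exchange, in which a thiolate attacks one sulfur of a disulfide and the other sulfur leaves as a thiolate. This calculation treats one thiolate anion and one disulfide in a continuum model of the solvent, with no explicit solvent molecule and with no thiol or added base.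

What has to be known now? How high does the energy climb between these two sides? What exactly is that height counted in, and how far does the figure move when the kind of energy changes? Where does the step end, measured against where it began?

One saddle point can carry several numbers, each of them correct, and a sceptic asks for the convention before any value. Here it is: here the level is ωB97M-V/def2-TZVP//B3LYP-D3(BJ)/ma-def2-SVP (with p functions on hydrogen) in a conductor-like polarizable continuum model of water, energies are told in electronic energy and a barrier is measured from the separated molecules, save where something else is named; the geometries were optimised in that medium too. Start with the bare electronic energy. For this saddle point the calculation has a 5.1 kcal/mol barrier at ωB97M-V/def2-TZVP//B3LYP-D3(BJ)/ma-def2-SVP (with p functions on hydrogen) in a conductor-like polarizable continuum model of water, in electronic energy, above the separated molecules.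

The next term to test is zero-point energy. Zero-point energy is the vibrational energy that a molecule keeps even in its lowest state. Once that term is counted, the saddle point carries a 5.4 kcal/mol barrier at ωB97M-V/def2-TZVP//B3LYP-D3(BJ)/ma-def2-SVP (with p functions on hydrogen) in a conductor-like polarizable continuum model of water, in electronic energy with zero-point energy, above the separated molecules. Is that shift worth attention? At B3LYP-D3(BJ)/ma-def2-SVP (with p functions on hydrogen) in a conductor-like polarizable continuum model of water, electronic energy with zero-point energy in place of electronic energy moves the barrier, counted from the separated molecules, by 0.3 kcal/mol: the two values count as about the same.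

Enthalpy comes next in the line. The same saddle point now stands at a 5.6 kcal/mol barrier at ωB97M-V/def2-TZVP//B3LYP-D3(BJ)/ma-def2-SVP (with p functions on hydrogen) in a conductor-like polarizable continuum model of water, in enthalpy, above the separated molecules.

Free energy is the term left to examine, and it comes in more than one form, so each form has to be named. With harmonic modes, the calculation arrives at a 16.4 kcal/mol barrier at ωB97M-V/def2-TZVP//B3LYP-D3(BJ)/ma-def2-SVP (with p functions on hydrogen) in a conductor-like polarizable continuum model of water, in free energy (harmonic, 1 atm), above the separated molecules. How large is the step away from the electronic count? At B3LYP-D3(BJ)/ma-def2-SVP (with p functions on hydrogen) in a conductor-like polarizable continuum model of water, free energy (harmonic, 1 atm) in place of electronic energy raises the barrier, counted from the separated molecules, by 11.3 kcal/mol.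

What about the treatment of the low modes? With the low modes handled after Grimme, the computed value is a 17.7 kcal/mol barrier at ωB97M-V/def2-TZVP//B3LYP-D3(BJ)/ma-def2-SVP (with p functions on hydrogen) in a conductor-like polarizable continuum model of water, in free energy (low modes after Grimme, 1 atm), above the separated molecules.

The last choice to ask about is the standard state. Harmonic modes at the other standard state come to a 14.5 kcal/mol barrier at ωB97M-V/def2-TZVP//B3LYP-D3(BJ)/ma-def2-SVP (with p functions on hydrogen) in a conductor-like polarizable continuum model of water, in free energy (harmonic, 1 M), above the separated molecules. With the low modes after Grimme, that standard state brings a 15.8 kcal/mol barrier at ωB97M-V/def2-TZVP//B3LYP-D3(BJ)/ma-def2-SVP (with p functions on hydrogen) in a conductor-like polarizable continuum model of water, in free energy (low modes after Grimme, 1 M), above the separated molecules.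

One question remains: where does the step lead, once the methyl thiolate end has left S2? The calculation finds a 0.4 kcal/mol reaction energy at ωB97M-V/def2-TZVP//B3LYP-D3(BJ)/ma-def2-SVP (with p functions on hydrogen) in a conductor-like polarizable continuum model of water, in electronic energy, between the minima at the two ends of the path. The path shows a -0.1 kcal/mol reaction energy at B3LYP-D3(BJ)/ma-def2-SVP (with p functions on hydrogen) in a conductor-like polarizable continuum model of water, in electronic energy, between the minima at the two ends of the path.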